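The bonds to be made and broken go by the atom labels of this reaction: `C[C:6](OC[CH:2]=[O:1])([OH:8])[CH:3]=O>>C[C:6](OC[CH:2]([OH:1])[CH:3]=O)=[O:8]`. This step is classed by the bonds that change in it: a carbon-carbon bond forms, a hydrogen-oxygen bond forms, a carbon-carbon bond breaks, a hydrogen-oxygen bond breaks, a carbon-oxygen single bond becomes a double bond and a carbon-oxygen double bond becomes a single bond; the other members are steps that start from one molecule, taken from two public data sets and computed anew, that share this pattern. Of a structure only the changing bonds, and which of them have an atom in common, decide on membership; 10 non-hydrogen atoms is the largest member's size.

The reactant is one open-chain molecule that carries two aldehyde groups. C6 bears four groups by single bonds: a methyl group, the hydroxyl group of O8 and H8, the aldehyde carbon C3, and an ether oxygen. That ether oxygen is joined to a methylene carbon, and the methylene carbon to C2. C2 is the carbon of the second aldehyde group, with O1 as its doubly bonded oxygen and one hydrogen of its own. Two carbon-carbon changes stand on C3: C2-C3 forms and C6-C3 breaks. Two changes stand on H8: O1-H8 forms and O8-H8 breaks. C6-O8 rises to a double bond, and C2-O1 drops to a single bond. At the saddle point the reacting atoms C2, C3, C6, O8, H8 and O1 form a ring of six atoms. The product is an ester: C6 now bears the doubly bonded O8, and the ether oxygen of the reactant is its ester oxygen. C2 now bears the hydroxyl group of O1 and the former H8 and the aldehyde group of C3.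

B3LYP-D3(BJ)/def2-SVP, gas phase, for energies, geometries and harmonic frequencies alike; in this class one molecule passes through the saddle point, and both barriers count from the minimum at the reactant end of the path. At absolute zero the vibrations still hold energy, the zero-point energy; its change up to the saddle point corrects the electronic barrier. The electronic barrier of this step, 44.9 kcal/mol, becomes 42.2 kcal/mol with zero-point energy: the correction amounts to -2.7 kcal/mol. Counted over 162 of the class's steps, the correction has a median of -3.3 kcal/mol; the middle four fifths reach from -4.6 kcal/mol to -2.2 kcal/mol; the step told here lies inside that range. The rule to carry over: electronic barrier less 3.3 kcal/mol gives the barrier with zero-point energy, within 1.3 kcal/mol for at least four in five counted steps. Here: 41.6 kcal/mol with the median correction, 42.2 kcal/mol by the calculation: 0.6 kcal/mol apart, inside the margin.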